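In `C[Si](C)(C)C[C:1](/[CH:4]=[N:3]/C)=[N+:9]=[N-:8]>>C[Si](C)(C)C[c:1]1[cH:4][n:3](C)[n:8][n:9]1`, the bond to make is N3-N8, and it is the only new one. Nothing has to break outright. N3-C4 is drawn as a double bond on the left and C4-C1 as a single bond, while N9-N8 belongs to the diazo group. On the right, all three have become ring bonds: C4-C1 gains double-bond character and N3-C4 drops to a single bond, as does the diazo group's C1-N9. C1 carries the trimethylsilylmethyl group through the whole change, and N3 keeps its methyl group. The product `Cn1cc(C[Si](C)(C)C)nn1` has a five-membered ring.

As drawn, from left to right, this step is a ring closure of an alpha-diazoimine to a 1,2,3-triazole.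

How high is the climb to that ring? And before I plan around a barrier, I want to know which barrier is meant, because one saddle point can be quoted in several ways. Which number belongs to which kind of energy, and where does the count start?

What follows is electronic energy at ωB97M-V/def2-TZVP on geometries from B3LYP-D3(BJ)/def2-SVP in the gas phase wherever nothing else is named, with each barrier counted from the reactant at its lowest located minimum. On that footing, the step has an 11.5 kcal/mol barrier in electronic energy above the reactant at its lowest located minimum at ωB97M-V/def2-TZVP//B3LYP-D3(BJ)/def2-SVP in the gas phase.

Now the kinds of energy, one at a time. Zero-point energy is the vibrational energy that a molecule keeps even in its lowest state. With that term included, the saddle point lies at a 10.9 kcal/mol barrier in electronic energy with zero-point energy above the reactant at its lowest located minimum at ωB97M-V/def2-TZVP//B3LYP-D3(BJ)/def2-SVP in the gas phase. Going from electronic energy to electronic energy with zero-point energy at B3LYP-D3(BJ)/def2-SVP in the gas phase moves the barrier, counted from the reactant at its lowest located minimum, by 0.6 kcal/mol, which counts as about the same.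

Enthalpy comes next, and the calculation has a 10.5 kcal/mol barrier in enthalpy above the reactant at its lowest located minimum at ωB97M-V/def2-TZVP//B3LYP-D3(BJ)/def2-SVP in the gas phase.

Free energy is the next stop, with every mode treated as harmonic, and here the step shows a 9.6 kcal/mol barrier in free energy (harmonic, 1 atm) above the reactant at its lowest located minimum at ωB97M-V/def2-TZVP//B3LYP-D3(BJ)/def2-SVP in the gas phase. Going from electronic energy to free energy (harmonic, 1 atm) at B3LYP-D3(BJ)/def2-SVP in the gas phase lowers the barrier, counted from the reactant at its lowest located minimum, by 1.9 kcal/mol. Changing the standard state leaves us with a 9.6 kcal/mol barrier in free energy (harmonic, 1 M) above the reactant at its lowest located minimum at ωB97M-V/def2-TZVP//B3LYP-D3(BJ)/def2-SVP in the gas phase.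

The low modes can also get their own treatment, which brings us to a 10.6 kcal/mol barrier in free energy (low modes after Grimme, 1 atm) above the reactant at its lowest located minimum at ωB97M-V/def2-TZVP//B3LYP-D3(BJ)/def2-SVP in the gas phase. Going from electronic energy to free energy (low modes after Grimme, 1 atm) at B3LYP-D3(BJ)/def2-SVP in the gas phase moves the barrier, counted from the reactant at its lowest located minimum, by 0.9 kcal/mol, which counts as about the same. The other standard state goes with a 10.6 kcal/mol barrier in free energy (low modes after Grimme, 1 M) above the reactant at its lowest located minimum at ωB97M-V/def2-TZVP//B3LYP-D3(BJ)/def2-SVP in the gas phase.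

That leaves the question of where to start counting. Every number so far begins at the lowest minimum of the reactant. The path also has a starting point of its own, and from that one the climb is a 9.5 kcal/mol barrier in electronic energy above the minimum at the reactant end of the path at ωB97M-V/def2-TZVP//B3LYP-D3(BJ)/def2-SVP in the gas phase.

And where does the step lead? It ends in the triazole ring.

The step has a reaction energy of -30.5 kcal/mol in electronic energy between the minima at the two ends of the path at ωB97M-V/def2-TZVP//B3LYP-D3(BJ)/def2-SVP in the gas phase.

The calculation also gives a reaction energy of -25.9 kcal/mol in electronic energy between the minima at the two ends of the path at B3LYP-D3(BJ)/def2-SVP in the gas phase.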